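Look at this step with me, class: `N(=C(/N[c:5]1c(nc[cH:8][cH:7]1)Cl)Nc1nccs1)/C(C)(C)C.[CH3:1]>>N(=C(\Nc1nccs1)N[C:5]1=C(N=C[CH:8][C@H:7]1[CH3:1])Cl)/C(C)(C)C`.

What would you think of first? The forecaster thought of C7, which should turn from planar to tetrahedral as the methyl radical bonded to it. The step is an attack of a small carbon radical at a ring carbon of a six-membered aromatic ring. You can read the essentials off the drawing: the one bond that forms is C7-C1, C5 carries the nitrogen of the side chain, and C5 and C8 are the two ring neighbours of C7.

Where should the unpaired electron go? The forecaster reasoned that it would spread over C8, C5 and the ring nitrogen. And how high should the barrier be? The forecaster judged the parent addition to a benzene-like ring the right yardstick. The forecaster argued that the electron-poor ring with its chlorine should be slightly more receptive than benzene, since the developing spin could reach the nitrogen. Against this, the forecaster thought that the nitrogen on C5 would donate electrons into the ring. The forecaster expected the tert-butyl and thiazole portion to do little. The forecaster concluded that these effects would roughly cancel, leaving a barrier close to that of the parent addition.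

What about the new bond? The forecaster expected an early transition state for an exothermic addition, with the loss of ring conjugation only partly developed. The forming C7-C1 bond should therefore be long.

Now to the calculation: values are gas-phase electronic energy, counted from the separate molecules. Both energies and geometries were obtained with a neural network potential, OrbMol v2.

How high is the climb? The calculation gives a barrier of 7.5 kcal/mol. The blind forecast of 8.0 kcal/mol for the barrier lay 0.5 kcal/mol too high. For the step as a whole, you have a reaction energy of -17.6 kcal/mol between the isolated, relaxed molecules of both sides. The path began from one initial conformer.

Now the geometry. In the product as drawn, C5-C7 and C7-C8 each drop to a single bond. What do the lengths say? The substrate ring has a C5-C7 length of 1.39 Å at the reactant end of the path and a C7-C8 distance of 1.39 Å at the start of the path. The product has C5-C7 at 1.50 Å at the path's product end and a C7-C8 distance of 1.50 Å at the path's end. The new bond there shows C7-C1 at 1.55 Å at the path's end.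

And at the saddle point? The ring has C5-C7 of length 1.42 Å at the transition state and a C7-C8 distance of 1.41 Å in the transition structure. What of the bond that forms? The optimised structure shows a C7-C1 length of 2.19 Å at the saddle. The guess of 2.27 Å for C7-C1 ended up 0.08 Å too long. The potential imitates ωB97M-V in def2-TZVPD. The energy of the separated reactants was raised by four tenths of a kcal/mol, to match DFT on similar steps.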